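Look at the drawing and read off what sits at the reacting atoms: `C[B:7](C)[CH2:1]/[CH:5]=[CH:4]/Cc1ccccc1>>C[B:7](C)[C@H:4](Cc1ccccc1)[CH:5]=[CH2:1]`. The step drawn here, read from left to right, is a 1,3-borotropic shift of an allylboron compound.

What does the boron carry on the left? B7 bears two methyl groups, and its third bond goes to C1, a methylene carbon. What stands next to C1? You find C5, a carbon with one hydrogen, joined by a double bond to C4. C4 carries one hydrogen and a benzyl group, that is, a methylene carbon attached to a phenyl ring. The double bond C5-C4 is drawn trans, with C1 and the benzyl group on opposite sides. No atom carries a formal charge on either side of the arrow, and boron has three bonds in both structures.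

Now, which bonds change? You can name them from the labels. B7-C4 forms, and B7-C1 breaks. C1-C5 rises to a double bond, and C5-C4 drops to a single bond. So one bond to boron is made and one is lost, while the chain of C1, C5 and C4 stays in one piece.

What is new in the product? C4 now bears boron, its hydrogen, the benzyl group and C5, four different groups, so C4 is a stereocentre. C1 has become the methylene end of a vinyl group. The two methyl groups on boron and the phenyl ring are drawn unchanged.

Counted from the reactant at its lowest located minimum: electronic energies, gas phase, geometries from B3LYP-D3(BJ)/def2-SVP throughout.

-1.3 kcal/mol: by so much this step's barrier moves from B3LYP/def2-SVP, 17.0 kcal/mol, to B3LYP-D3(BJ)/def2-SVP, 15.7 kcal/mol.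

Its class, 49 steps computed alike, has a median of -2.5 kcal/mol for that change, with eight of ten from -3.0 kcal/mol to -1.6 kcal/mol: this step lies over the upper end of that span.

In eight of ten or more of these steps the class's median, added to the barrier at B3LYP/def2-SVP, gave the barrier at B3LYP-D3(BJ)/def2-SVP to within 0.9 kcal/mol: on a next step of the class computed alike allow for that much.

For this step the sum did not come within the allowance: 14.5 kcal/mol, 1.2 kcal/mol from its barrier at B3LYP-D3(BJ)/def2-SVP; taken as it is, the barrier at B3LYP/def2-SVP misses that at B3LYP-D3(BJ)/def2-SVP by 1.3 kcal/mol; this step is itself among the 49 steps counted.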